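`c1ccc([CH:6]=[N+:1]=[N-:2])cc1.C/[CH:8]=[CH:4]\C=O`

Two bonds have to be made, C6-C4 and N2-C8, in the reaction `c1ccc([CH:6]=[N+:1]=[N-:2])cc1.C/[CH:8]=[CH:4]\C=O>>C[C@@H:8]1[N:2]=[N:1][C@H:6](c2ccccc2)[C@@H:4]1C=O`. No bond breaks outright as drawn: C6-N1 drops to a single bond, and C4-C8 drops to a single bond. The step drawn here, read from left to right, is a 1,3-dipolar cycloaddition of a diazo compound to an alkene.

In the diazo compound `[N-:2]=[N+:1]=[CH:6]c1ccccc1`, C6 carries one hydrogen and the phenyl ring and is doubly bonded to N1. N1 bears the formal positive charge and is doubly bonded in turn to N2, the terminal atom, which bears the formal negative charge. In the alkene `C/[CH:8]=[CH:4]\C=O`, C4 and C8 are the two carbons of the double bond; C4 carries the aldehyde group and C8 the methyl group. The new bonds join the two ends of the chain C6, N1, N2 to the two ends of C4-C8: C6 is bonded to C4, and N2 to C8. Each substituent keeps its place in the product `C[C@@H:8]1[N:2]=[N:1][C@H:6](c2ccccc2)[C@@H:4]1C=O`: the phenyl ring stays on C6, the aldehyde group on C4 and the methyl group on C8. A walk around that product leads from C6 to N1, to N2, to C8, to C4 and back to C6. The new ring holds five atoms, three carbons and two nitrogens.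

What the drawings leave open is the energy of the step and the course of its path. For the numbers that now come in, the level here is B3LYP-D3(BJ)/def2-SVP in the gas phase and the kind of energy electronic energy, save where another is named; a barrier is measured from the complex of the two partners. In addition, the bond orders are of Wiberg's kind, in the IAO basis. The path has a single stage.

Where on the way does the transition state lie? The transition state lies at 45% of the stretch of the path in which the bonds change. The reacting atoms there form a ring of five atoms, C6, N1, N2, C8 and C4, and the carbonyl group on C4 is s-trans, with its oxygen on the side of its bond to C4 away from the double bond C4-C8. The two bonds to watch in that ring are C6-C4 and N2-C8. 45% into the stretch of the path in which the bonds change, the electronic energy at B3LYP-D3(BJ)/def2-SVP in the gas phase stands at 17.6 kcal/mol above the complex of the two partners; C6-C4 is 2.31 Å long (bond order 0.30), N2-C8 is 2.07 Å long (0.41).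

How high is the barrier of the step? The calculation gives a 17.6 kcal/mol barrier at B3LYP-D3(BJ)/def2-SVP in the gas phase, in electronic energy, above the complex of the two partners. Beside it stands a 19.6 kcal/mol barrier at ωB97M-V/def2-TZVP//B3LYP-D3(BJ)/def2-SVP in the gas phase, in electronic energy, above the complex of the two partners.

How far have the bond changes come at the transition state? Judged by how far the bond changes have come at the transition state, 37% on average (under 40% early, over 60% late), the transition state is early; the per cent of the stretch says where it lies on the way, which is another measure.

The next point to read lies on the product side of the transition state, with C6-C4 and N2-C8 again in view. 73% into the stretch of the path in which the bonds change, the electronic energy at B3LYP-D3(BJ)/def2-SVP in the gas phase stands at 8.0 kcal/mol above the complex of the two partners; C6-C4 is 2.00 Å long (bond order 0.64), N2-C8 is 1.76 Å long (0.76). The point at 73% of that stretch is not the path's end: its energy stands 25.0 kcal/mol above the minimum at the product end of the path. The step comes out with a -17.0 kcal/mol reaction energy at B3LYP-D3(BJ)/def2-SVP in the gas phase, in electronic energy, between the minima at the two ends of the path. With the geometries unchanged, a better level, ωB97M-V/def2-TZVP, gives this step a reaction energy of -26.7 kcal/mol.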